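Look at the reaction as drawn: `C/[CH:6]=[CH:9]\Br.Clc1ccc([C:4](=[O:10])[O:7][OH:8])cc1>>C[C@@H:6]1[C@H:9](Br)[O:8]1.Clc1ccc([C:4]([OH:10])=[O:7])cc1`. The alkene `C/[CH:6]=[CH:9]\Br` has a methyl group on C6 and a bromine on C9, and these two carbons both end up bonded to O8. The peracid `[O:10]=[C:4]([O:7][OH:8])c1ccc(Cl)cc1` offers O8 at the tip of its peroxide chain, and C4 carries the carbonyl group and the aryl ring. H8 passes from O8 to O10 in the same step, and O8-O7 breaks.

The second member is `N#Cc1ccc([C:4](=[O:10])[O:7][OH:8])cc1`, the same peracid with a cyano group in place of the chlorine. That group sits at the para position, across the ring from the carbon joined to C4. It stands on no atom whose bonds change, and on no neighbour of one.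

From the structures one would expect the alkene to push electrons into the oxygen-oxygen bond of the peracid. The forecaster reasoned that anything draining electron density from the peracid oxygen would strengthen this push. The forecaster judged the cyano group a stronger electron puller than chlorine. The forecaster concluded that the 4-cyanophenyl member should have the lower barrier. The forecaster thought the effect would weaken over the several bonds from ring to oxygen, and it guessed one figure for the gap.

The setting, unless another is named: electronic energy, ωB97M-V/def2-TZVP//B3LYP-D3(BJ)/def2-SVP, the gas phase, with a barrier measured from the separated molecules. For the direction of the change, the blind forecast that the 4-cyanophenyl member would have the lower barrier holds: the barrier in electronic energy above the separated molecules at ωB97M-V/def2-TZVP//B3LYP-D3(BJ)/def2-SVP in the gas phase for the 4-chlorophenyl member, 24.9 kcal/mol, is higher than that for the 4-cyanophenyl member, 23.6 kcal/mol. The blind forecast of 1.5 kcal/mol for the gap by which the 4-cyanophenyl member would lie below the other, both barriers taken in electronic energy above the separated molecules at ωB97M-V/def2-TZVP//B3LYP-D3(BJ)/def2-SVP in the gas phase, came out 0.2 kcal/mol too large, which counts as a hit. With the swap made, the barrier in electronic energy above the separated molecules at ωB97M-V/def2-TZVP//B3LYP-D3(BJ)/def2-SVP in the gas phase of the 4-cyanophenyl member lies 1.3 kcal/mol below that of the 4-chlorophenyl member.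

Next come the two transition states, bond by bond. The bond orders are of Wiberg's kind, in the IAO basis, at B3LYP-D3(BJ)/def2-SVP. The transition state is early in both members. The two members are about the same in the C6-O8 distance, the C9-O8 distance, the H8-O10 distance, the O8-H8 distance, the O8-O7 distance, the mean share of their change in bond order that the several forming and breaking bonds have made and the synchronicity, all at the transition state.

The change sits on the peracid. The bond to ask about next is the peroxide bond, O8-O7. At the transition state of the 4-chlorophenyl member, O8-O7 is further along than C9-O8, and at the transition state of the 4-cyanophenyl member, O8-O7 is further along than C9-O8. Set against the old bond to hydrogen, at the transition state of the 4-chlorophenyl member, O8-O7 is further along than O8-H8, and at the transition state of the 4-cyanophenyl member, O8-O7 is further along than O8-H8. Against the new bond to hydrogen, O8-O7 is further along than H8-O10 at the transition state of the 4-chlorophenyl member, and at the transition state of the 4-cyanophenyl member, H8-O10 is less advanced than O8-O7.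

Then the two new bonds to the alkene carbons, C6-O8 and C9-O8, both of which form in this step. For the methyl end against the bromine end, the calculation finds that C6-O8 at the transition state of the 4-chlorophenyl member, 1.96 Å, is shorter than C9-O8, 2.19 Å, and C9-O8 at the transition state of the 4-cyanophenyl member, 2.19 Å, is longer than C6-O8, 1.98 Å. Beside the hydrogen transfer, C6-O8 is further along than H8-O10 at the transition state of the 4-chlorophenyl member, and at the transition state of the 4-cyanophenyl member, C6-O8 is further along than H8-O10. Against the bond that H8 leaves, C6-O8 is further along than O8-H8 at the transition state of the 4-chlorophenyl member, and C6-O8 is further along than O8-H8 at the transition state of the 4-cyanophenyl member.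

Then the hydrogen itself, on its way from O8 to O10. H8-O10 at the transition state of the 4-chlorophenyl member, 1.60 Å, is longer than O8-H8, 1.01 Å, and H8-O10 at the transition state of the 4-cyanophenyl member, 1.63 Å, is longer than O8-H8, 1.01 Å.

As for where the step ends, the reaction energy in electronic energy between the separate, relaxed molecules of the two sides at ωB97M-V/def2-TZVP//B3LYP-D3(BJ)/def2-SVP in the gas phase for the 4-chlorophenyl member, -51.3 kcal/mol, and that for the 4-cyanophenyl member, -51.8 kcal/mol, are about the same. Finally, for the method that supplied the geometries, the barrier in electronic energy above the separated molecules at B3LYP-D3(BJ)/def2-SVP in the gas phase for the 4-chlorophenyl member, 13.8 kcal/mol, is higher than that for the 4-cyanophenyl member, 12.6 kcal/mol.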